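What has to be made and what has to be broken in `COc1ccccc1[C:6]([C:3](C)=[CH2:8])=[N+:5]=[N-:9]>>COc1ccccc1[C:6]1=[C:3](C)[CH2:8][N:9]=[N:5]1`? C8-N9 forms and closes a ring of five atoms. C8-C3 and C6-N5 drop to single bonds, and C3-C6 rises to a double bond. As drawn, from left to right, this step is a 1,5-electrocyclisation of a vinyldiazo compound to a 3H-pyrazole.

A drawing carries no energy, so two things remain open. How high is the saddle point between these two structures? And how far does that number depend on the level used to obtain it? The structures themselves stay fixed throughout: the saddle point and the minima on both sides were optimised at B3LYP-D3(BJ)/def2-SVP, and every other level here is a single point on them.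

Barriers are counted from the reactant at its lowest located minimum; unless something else is named they are given in electronic energy, in the gas phase, at B3LYP-D3(BJ)/def2-SVP. The calculation gives this step a barrier of 24.2 kcal/mol at B3LYP-D3(BJ)/def2-SVP in the gas phase, in electronic energy, above the reactant at its lowest located minimum. And what separates the two ends of the step? The answer is a reaction energy of -9.9 kcal/mol at B3LYP-D3(BJ)/def2-SVP in the gas phase, in electronic energy, between the reactant and the product, each at its lowest located minimum.

Is that barrier tied to the level? The test starts with B3LYP/6-31G(d). This step now has a barrier of 22.7 kcal/mol at B3LYP/6-31G(d)//B3LYP-D3(BJ)/def2-SVP in the gas phase, in electronic energy, above the reactant at its lowest located minimum. Its two ends stand apart by a reaction energy of -13.2 kcal/mol at B3LYP/6-31G(d)//B3LYP-D3(BJ)/def2-SVP in the gas phase, in electronic energy, between the reactant and the product, each at its lowest located minimum. From B3LYP-D3(BJ)/def2-SVP to B3LYP/6-31G(d)//B3LYP-D3(BJ)/def2-SVP the barrier, counted from the reactant at its lowest located minimum, falls by 1.5 kcal/mol; both barriers are in electronic energy in the gas phase.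

What of B3LYP-D3(BJ)/6-31G(d), the next name in that family? The saddle point comes out with a barrier of 22.5 kcal/mol at B3LYP-D3(BJ)/6-31G(d)//B3LYP-D3(BJ)/def2-SVP in the gas phase, in electronic energy, above the reactant at its lowest located minimum. For the product, the entry is a reaction energy of -12.9 kcal/mol at B3LYP-D3(BJ)/6-31G(d)//B3LYP-D3(BJ)/def2-SVP in the gas phase, in electronic energy, between the reactant and the product, each at its lowest located minimum. From B3LYP-D3(BJ)/def2-SVP to B3LYP-D3(BJ)/6-31G(d)//B3LYP-D3(BJ)/def2-SVP the barrier, counted from the reactant at its lowest located minimum, falls by 1.7 kcal/mol; both barriers are in electronic energy in the gas phase.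

Now keep that basis set and change the functional: what does M06-2X/6-31G(d) say? The computed figure is a barrier of 26.5 kcal/mol at M06-2X/6-31G(d)//B3LYP-D3(BJ)/def2-SVP in the gas phase, in electronic energy, above the reactant at its lowest located minimum. The two ends then stand at a reaction energy of -15.8 kcal/mol at M06-2X/6-31G(d)//B3LYP-D3(BJ)/def2-SVP in the gas phase, in electronic energy, between the reactant and the product, each at its lowest located minimum. From B3LYP-D3(BJ)/def2-SVP to M06-2X/6-31G(d)//B3LYP-D3(BJ)/def2-SVP the barrier, counted from the reactant at its lowest located minimum, rises by 2.3 kcal/mol; both barriers are in electronic energy in the gas phase.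

Two levels with another basis set are still to be asked. What comes from PBE0-D3(BJ)/def2-TZVP? This step is given a barrier of 23.6 kcal/mol at PBE0-D3(BJ)/def2-TZVP//B3LYP-D3(BJ)/def2-SVP in the gas phase, in electronic energy, above the reactant at its lowest located minimum. Its product side carries a reaction energy of -14.6 kcal/mol at PBE0-D3(BJ)/def2-TZVP//B3LYP-D3(BJ)/def2-SVP in the gas phase, in electronic energy, between the reactant and the product, each at its lowest located minimum. From B3LYP-D3(BJ)/def2-SVP to PBE0-D3(BJ)/def2-TZVP//B3LYP-D3(BJ)/def2-SVP the barrier, counted from the reactant at its lowest located minimum, moves by 0.6 kcal/mol, which counts as about the same; both barriers are in electronic energy in the gas phase.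

And ωB97M-V/def2-TZVP, the remaining name? Here the saddle point has a barrier of 24.9 kcal/mol at ωB97M-V/def2-TZVP//B3LYP-D3(BJ)/def2-SVP in the gas phase, in electronic energy, above the reactant at its lowest located minimum. The ends of the step lie at a reaction energy of -16.0 kcal/mol at ωB97M-V/def2-TZVP//B3LYP-D3(BJ)/def2-SVP in the gas phase, in electronic energy, between the reactant and the product, each at its lowest located minimum. From B3LYP-D3(BJ)/def2-SVP to ωB97M-V/def2-TZVP//B3LYP-D3(BJ)/def2-SVP the barrier, counted from the reactant at its lowest located minimum, moves by 0.7 kcal/mol, which counts as about the same; both barriers are in electronic energy in the gas phase.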